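The bonds to be made and broken stand in the drawing, and nothing beyond the drawing is taken on trust yet: `c1ccc([N+:6](=[CH2:1])[O-:2])cc1.Fc1ccccc1[C:8]#[CH:3]>>Fc1ccccc1[C:8]1=[CH:3][O:2][N:6](c2ccccc2)[CH2:1]1`. C1-C8 forms and O2-C3 forms; no bond is drawn as breaking. Each new bond joins an atom of one molecule to an atom of the other. The left-hand molecule is `c1ccc([N+:6](=[CH2:1])[O-:2])cc1`: N6 carries a phenyl ring, a double bond to C1 and a single bond to O2, with a formal positive charge on N6 and a formal negative charge on O2. The other is `Fc1ccccc1[C:8]#[CH:3]`: C8 and C3 share a triple bond, C3 bears one hydrogen, and C8 bears a benzene ring with fluorine on the neighbouring ring carbon. In the product `Fc1ccccc1[C:8]1=[CH:3][O:2][N:6](c2ccccc2)[CH2:1]1` a five-membered ring stands. Going round it, the atoms run C1, C8, C3, O2, N6. C1-N6 drops to a single bond. C8-C3, drawn triple on the left, is drawn double on the right. The phenyl ring stays on N6, and the fluorinated ring stays on C8.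

As drawn, from left to right, this step is a 1,3-dipolar cycloaddition of a nitrone to an alkyne.

Energies lie outside any drawing. The terms of the calculation come next: here the level is B3LYP-D3(BJ)/def2-SVP in the gas phase, energies are told in electronic energy and a barrier is measured from the complex of the two partners, save where something else is named. For the bonds, bond orders are Wiberg bond orders in the IAO basis and charges are IAO charges.

Start with the atom pairs C1 and C8, O2 and C3: how wide are the gaps? 1% of the way along the stretch of the path in which the bonds change, the electronic energy at B3LYP-D3(BJ)/def2-SVP in the gas phase lies 7.0 kcal/mol above the complex of the two partners; C1-C8 measures 2.76 Å (bond order 0.05), O2-C3 measures 2.50 Å (0.07).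

Where does the transition state lie? The transition state lies at 41% of the stretch of the path in which the bonds change.

How high is the climb to it? The calculation gives a 14.2 kcal/mol barrier at B3LYP-D3(BJ)/def2-SVP in the gas phase, in electronic energy, above the complex of the two partners. Recomputed on that geometry, the climb comes out as a 17.0 kcal/mol barrier at ωB97M-V/def2-TZVP//B3LYP-D3(BJ)/def2-SVP in the gas phase, in electronic energy, above the complex of the two partners.

Early or late, then, by the bond orders? Early or late is judged here by the bond orders: on average the two forming bonds have come 30% of their way at the transition state (early under 40%, late over 60%), which makes it early; the place on the way, in per cent of the stretch, is a second measure.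

Do C1-C8 and O2-C3 change together, or one after the other? Along the path C1-C8 and O2-C3 change together.

At what place does each bond stand half changed? C1-C8 is half changed at 55% of the stretch of the path in which the bonds change, and O2-C3 is half changed at 56% of that stretch.

A sceptic wants the atoms themselves at the saddle point: what separates C1 from C8 and O2 from C3 there? 41% of the way along the stretch of the path in which the bonds change, the electronic energy at B3LYP-D3(BJ)/def2-SVP in the gas phase lies 14.2 kcal/mol above the complex of the two partners; C1-C8 measures 2.26 Å (bond order 0.30), O2-C3 measures 2.07 Å (0.33).

From the point at 41% of that stretch the energy has 59.9 kcal/mol yet to fall to the minimum at the product end of the path. The step carries a -45.7 kcal/mol reaction energy at B3LYP-D3(BJ)/def2-SVP in the gas phase, in electronic energy, between the minima at the two ends of the path.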